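Here is the problem as it is set. You are given the step `C[C:4](C)([C:9]#[N:6])[O:3][CH3:5]>>[O:3]=[CH2:5].C[C:4](C)=[C:9]=[NH:6]`, in which the reactant `COC(C)(C)C#N` gives `C=O` and `CC(C)=C=N`. How high is the barrier, and what is the reaction energy? The data set of Grambow, Pattanaik and Green gives the saddle point and the energies at ωB97X-D3/def2-TZVP: electronic energies in the gas phase, each side as the set optimised it, the molecules of a side together as one complex. Ours, at B3LYP-D3(BJ)/def2-SVP on the set's geometries, are the bond orders (Wiberg, IAO basis), the IAO charges and any energy named at that level. The set checked that the motion of the imaginary mode fits the bonds that change, and it reports no path followed down from the saddle point.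

Begin with the structures. Which bonds change? H5 sits on the methoxy carbon C5 in the reactant and on the nitrogen N6 in the product, so C5-H5 breaks and N6-H5 forms. The ether bond O3-C4 breaks as well. What kind of transition state is this? Count the reacting atoms H5, C5, O3, C4, C9 and N6: they form a ring of six atoms.

Now, what would you say with the structures alone? A forecaster reasoned that the linear cyano group would keep N6 out of reach of H5. It reasoned that reaching H5 would demand bending at C9 and a stretch of the ether bond, and it expected this to make the barrier greater than that of an ordinary fragmentation of this type. The forecaster thought that the methyl groups and the cyano group on C4 would ease the cleavage somewhat. The forecaster argued that the ether bond should be largely broken at the saddle point, and that H5 should be partly bonded to N6.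

How high is the climb? The calculation gives a barrier of 62.8 kcal/mol above the reactant. On that energy, the blind forecast of 84.0 kcal/mol for the barrier lies 21.2 kcal/mol over the calculated value. For the two sides you get a 29.8 kcal/mol reaction energy. The way back has a reverse barrier of 32.9 kcal/mol above the products' complex.

Where do the atoms stand at the saddle point? The optimised structure has N6-H5 at 1.25 Å and C5-H5 at 1.39 Å and O3-C4 at 2.02 Å at the transition state. The forecast of 1.38 Å for N6-H5 is 0.13 Å longer than the calculated value and counts as a hit. As for the ether bond, the forecast of 2.20 Å for O3-C4 is 0.18 Å longer than the calculated value. How far has each bond come? In bond order, N6-H5 has made 55% of its change in bond order, C5-H5 has made 58% of its change in bond order, and O3-C4 has made 64% of its change in bond order. The position: the transition state is central.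

The answer: a barrier of 62.8 kcal/mol above the reactant at ωB97X-D3/def2-TZVP; a reaction energy of 29.8 kcal/mol at ωB97X-D3/def2-TZVP.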